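How much energy does this one step demand? Here it is as drawn: `[c:10]1([cH:2][c:1](c(C=O)c2Oc3c(c(c(O)c4c3[C@@H](OC4=O)O)C)OC(=O)[c:11]21)[O:6][CH2:5][CH:9]=[CH2:7])C>>O[C@@H]1OC(=O)c2c(c(c3OC([C:11]4=[C:10]([C@H:2]([CH2:7][CH:9]=[CH2:5])[C:1](C(=C4Oc3c21)C=O)=[O:6])C)=O)C)O`

I read the reactant. O6 joins ring carbon C1 to an allyl chain: C5, then C9, then C7, with C7 as the terminal carbon. Now the product. C2 carries that chain through C7, and C5 is the terminal carbon. O6 sits on C1 alone. So I write down the two essential changes. C7-C2 forms. C5-O6 breaks.

This is the Claisen rearrangement of an allyl aryl ether.

The rest I read off the drawings too. C7-C9 turns into a single bond. C9-C5 becomes double. O6-C1 becomes double, a ketone carbonyl in the product. C1-C2 becomes single, and so does C2-C10. C10-C11 becomes a double bond. The ring is drawn aromatic in the reactant and is a non-aromatic ring in the product.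

Next, the neighbours. C2 bears a hydrogen in both structures. C10 bears a methyl group. C11 bears the ester carbonyl. The ring carbon on the other side of C1 bears the formyl group.

I have my list, so I turn to the saddle point. How long are the two key bonds there? The optimised structure has 2.19 Å for C7-C2 and 2.10 Å for C5-O6 in the transition state. For scale, I take C5-O6 measuring 1.44 Å at the path's reactant end and C7-C2 measuring 1.56 Å at the end of the path.

What about their bond orders? A note before I count: bond orders are of Wiberg's kind, computed with GFN2-xTB. I find C7-C2 with a bond order of 0.33 at the saddle point and C5-O6 with a bond order of 0.29. In the allyl chain I read C9-C5 with a bond order of 1.48 and C7-C9 with a bond order of 1.47. Around the ring I read C1-C2 with a bond order of 1.18 and C2-C10 with a bond order of 1.28. The last two on my list are O6-C1 with a bond order of 1.48 and C10-C11 with a bond order of 1.44.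

Now back to my question. For the energies: gas-phase electronic energy is meant, counted from the reactant-side minimum, except where stated. Both geometries and energies stem from a neural network potential named OrbMol v2. The step demands a 35.9 kcal/mol barrier. One initial conformer lies behind the barrier.

And the product, how does it stand against the reactant? The calculation puts the step at a 10.2 kcal/mol reaction energy, between the minima at either end. The potential was fitted to ωB97M-V/def2-TZVPD. To agree with DFT on steps of this kind, the energy of the saddle point was lowered by three tenths of a kcal/mol.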